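`[CH3:6][OH:8].COC[C:9](c1ccccc1Cl)=[O:7]>>[CH2:6]=[O:8].COC[C@@H:9](c1ccccc1Cl)[OH:7]`

`[CH3:6][OH:8].COC[C:9](c1ccc(C(F)(F)F)cc1)=[O:7]>>[CH2:6]=[O:8].COC[C@@H:9](c1ccc(C(F)(F)F)cc1)[OH:7]`

Taken from left to right as drawn, the one reaction is an uncatalysed transfer of two hydrogens from an alcohol to a carbonyl group and so is the other.

The 2-chlorophenyl member and the 4-(trifluoromethyl)phenyl member share the same reacting atoms, with the same labels. On the left-hand side of each stands methanol, whose carbon C6 bears H6 and whose oxygen O8 bears H8. Beside it stands a ketone, whose carbonyl carbon C9 is double-bonded to O7 and also carries a methoxymethyl group and a substituted phenyl ring. On the right-hand side of each stand formaldehyde, made up of C6 and O8 with the two remaining hydrogens on C6, and a secondary alcohol, in which C9 bears the former H6 and O7 bears the former H8. Two bonds are new on the right-hand side: H6-C9 and H8-O7. Two bonds are gone: H6-C6 and O8-H8. C6-O8 rises to a double bond, and C9-O7 drops to a single bond.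

The changed group is the aryl ring on C9, an atom whose bonds change. It is bonded to C9 on both sides, in the ketone on the left and in the secondary alcohol on the right. In the 2-chlorophenyl member, chlorine stands on the ring carbon neighbouring the one bonded to C9. In the 4-(trifluoromethyl)phenyl member, the trifluoromethyl group stands on the ring carbon opposite the one bonded to C9.

Lower means more negative or less positive, and a lower member is named only where the two differ by more than 1.0 kcal/mol; the four numbers rest on the structures optimised at B3LYP-D3(BJ)/def2-SVP, on which the harmonic frequencies are computed at the same level; a reaction energy is, for both members, the difference between the separate, relaxed molecules of the two sides, left-hand side subtracted from right-hand side; the reaction energies compared come from the single level B3LYP-D3(BJ)/def2-SVP, for the gas phase; zero-point correction means adding, for each molecule, the energy that its harmonic vibrations keep at absolute zero.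

The 2-chlorophenyl member has a reaction energy of 1.7 kcal/mol in electronic energy, the 4-(trifluoromethyl)phenyl member one of 7.2 kcal/mol; the 2-chlorophenyl member's reaction energy is the lower of the two, by 5.5 kcal/mol.

The reaction energies in the zero-point-corrected energy are 1.5 kcal/mol (the 2-chlorophenyl member) and 6.5 kcal/mol (the 4-(trifluoromethyl)phenyl member): the 2-chlorophenyl member is lower in reaction energy by 5.0 kcal/mol.

The 4-(trifluoromethyl)phenyl member's reaction energy less the 2-chlorophenyl member's equals the energy of an exchange on paper, in which the 4-(trifluoromethyl)phenyl member's reaction runs forwards and the 2-chlorophenyl member's backwards.

The 2-chlorophenyl member's reaction energy shifts by -0.2 kcal/mol between electronic energy and the zero-point-corrected energy; the 4-(trifluoromethyl)phenyl member's shifts by -0.7 kcal/mol: the difference goes from +5.5 kcal/mol to +5.0 kcal/mol, a change of 0.5 kcal/mol.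

For 242 pairs from 215 reactions of the class, the median shift of a reaction energy is 0.3 kcal/mol in size, the median change of a difference 0.2 kcal/mol; eight in ten differences change by 0.4 kcal/mol or less; of 153 pairs with a lower member in electronic energy, that member is still the lower in the zero-point-corrected energy in 145, the other one in none, and the call is too close in 8; this pair is part of that count.

For a pair of the class that was not counted, the difference in the zero-point-corrected energy can be put equal to the one in electronic energy, a rule that is off by 0.4 kcal/mol or less eight times out of ten; the lower member stays the lower in 145 of 153 pairs that can be ranked; single reaction energies are shifted more, but less than twice as much: 0.3 kcal/mol against 0.2 kcal/mol in the median; the 0.4 kcal/mol reflects how the differences scatter, not how accurate the harmonic treatment is.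

For this pair the rule is off by 0.5 kcal/mol, a miss outside the 0.4 kcal/mol that covers eight pairs in ten; the 2-chlorophenyl member stays the lower member, in electronic energy and in the zero-point-corrected energy.

How often such an estimate holds was counted on some computed cases of the class; for further cases it may hold less often.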